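In the reaction as drawn, `O=[C:8]=[C:2](F)F.FC(F)(F)[C:9]#[CH:7]>>O=[C:8]1[C:2](F)(F)[CH:7]=[C:9]1C(F)(F)F`, two fluorine atoms sit on one reacting carbon, a trifluoromethyl group sits on another, and an oxygen is doubly bonded to a third.

The step drawn here, read from left to right, is a [2+2] cycloaddition of a ketene with an alkyne to a cyclobutenone.

One partner, `O=[C:8]=[C:2](F)F`, is a chain of three heavy atoms with two fluorines at its end. C8 carries a double bond to oxygen and a double bond to C2, and it bears nothing else. C2 bears the two fluorine atoms and carries no hydrogen. The other partner, `[CH:7]#[C:9]C(F)(F)F`, is a terminal alkyne. C7 bears the only hydrogen in the molecule, and C9 bears the trifluoromethyl group, whose carbon stands outside the triple bond and takes no part in the bond changes as drawn. The two carbons of each partner are therefore different from one another, and the labels state which pairing is drawn: C2 meets C7, and C8 meets C9. The fluorine-bearing carbon of the ketene is thus joined to the hydrogen-bearing end of the alkyne, and the carbon attached to oxygen is joined to the end with the trifluoromethyl group. Two bonds form, C2-C7 and C8-C9. C2-C8 drops to a single bond. C9-C7, a triple bond in the alkyne, is drawn as a double bond in the product. The carbon-oxygen double bond on C8 is drawn alike on both sides, and every atom of the two partners stays in the product. New in `O=[C:8]1[C:9](C(F)(F)F)=[CH:7][C:2]1(F)F` is a four-membered ring of carbon atoms, in which C8 is a ring carbonyl carbon, C2 a saturated carbon with its two fluorines, C7 an alkene carbon with its hydrogen, and C9 an alkene carbon with the trifluoromethyl group.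

In this class two molecules meet at the saddle point; level, geometries and harmonic frequencies: B3LYP-D3(BJ)/def2-SVP; ideal gases, 298.15 K, 1 atm each; barriers count from the separated molecules. The Gibbs free energy of activation is the electronic barrier plus the changes in zero-point energy and thermal enthalpy, plus the entropy term, which is minus the temperature times the change in entropy. The barrier goes from 7.5 kcal/mol in electronic energy to 18.3 kcal/mol in free energy: by +10.8 kcal/mol. Two molecules become one unit at the saddle point, so free motion turns into vibration: the entropy term alone comes to +10.9 kcal/mol. 70 reactions counted for the class: a median correction of +11.9 kcal/mol, four in five between +10.2 kcal/mol and +13.6 kcal/mol; here it lies inside that range. Adding 11.9 kcal/mol to the electronic barrier of each of these reactions gave the one in free energy to within 1.7 kcal/mol in at least four cases in five: the margin to keep. This reaction's own sum, 19.4 kcal/mol, misses the computed 18.3 kcal/mol by 1.1 kcal/mol: inside the margin.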